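Both reactions start from one diene, `C[C:6](=[CH2:1])[C:4](F)=[CH2:3]`, which has a methyl group on C6 and a fluorine on C4. C1 and C3 are its two methylene ends. The aldehyde of the 4-chlorophenyl member is `Clc1ccc(C[CH:9]=[O:8])cc1`, and that of the fluoro member is `FC[CH:9]=[O:8]`. In each aldehyde, the carbonyl carbon C9 is joined to O8 and to a methylene group. That methylene carries the 4-chlorophenyl ring in one member and a fluorine in the other.

Which bonds change? The two reactions are drawn as `C[C:6](=[CH2:1])[C:4](F)=[CH2:3].Clc1ccc(C[CH:9]=[O:8])cc1>>C[C:6]1=[C:4](F)[CH2:3][O:8][C@@H:9](Cc2ccc(Cl)cc2)[CH2:1]1` and `C[C:6](=[CH2:1])[C:4](F)=[CH2:3].FC[CH:9]=[O:8]>>C[C:6]1=[C:4](F)[CH2:3][O:8][C@H:9](CF)[CH2:1]1`. C1-C9 forms and C3-O8 forms, and a ring of six atoms closes through O8. C6-C4 rises to a double bond, while C1-C6, C3-C4 and C9-O8 drop to single bonds. The one change in the structures therefore stands next to C9, an atom that gains a bond, and not on C9 itself.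

What should that change do to the barrier? The forecaster pictured the diene feeding electrons into the empty orbital of the carbonyl. The forecaster reasoned that a more electrophilic C9 should mean a lower barrier. A fluorine on the neighbouring carbon was expected to pull electron density through the bonds and to make C9 more willing to accept C1. The forecaster thought the 4-chlorophenyl arm would act mostly like an alkyl group with a weak pull. The forecaster expected the fluoro member to have the lower barrier, and it guessed a figure for the gap.

The level is ωB97M-V/def2-TZVP//B3LYP-D3(BJ)/def2-SVP in the gas phase, the energies are given in electronic energy and a barrier is counted from the separated molecules, unless something else is named. The members are compared by their endo transition states, and the exo ones are left out. On the direction of the difference, the blind forecast that the fluoro member would have the lower barrier holds: the barrier in electronic energy above the separated molecules at ωB97M-V/def2-TZVP//B3LYP-D3(BJ)/def2-SVP in the gas phase for the fluoro member, 23.9 kcal/mol, is lower than that for the 4-chlorophenyl member, 27.0 kcal/mol. The blind forecast of 1.5 kcal/mol for the gap by which the fluoro member would lie below the other, both barriers taken in electronic energy above the separated molecules at ωB97M-V/def2-TZVP//B3LYP-D3(BJ)/def2-SVP in the gas phase, came out 1.6 kcal/mol too small, which counts as a hit.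

How far apart do the two members stand? Between them, the barrier in electronic energy above the separated molecules at ωB97M-V/def2-TZVP//B3LYP-D3(BJ)/def2-SVP in the gas phase of the 4-chlorophenyl member lies 3.1 kcal/mol above that of the fluoro member.

What do the two transition states look like? Charges are IAO charges and bond orders are Wiberg bond orders in the IAO basis, at B3LYP-D3(BJ)/def2-SVP. The change stands next to C9. The bond to ask about is C1-C9, and then C3-O8. At the transition state of the 4-chlorophenyl member, C3-O8 is less advanced than C1-C9, and at the transition state of the fluoro member, C3-O8 is less advanced than C1-C9. Bond by bond and atom by atom, the two members are about the same in the share of its change in bond order that C1-C9 has made, the share of its change in bond order that C3-O8 has made, the charge on C1, the charge on C3, the charge on C9 and the charge on O8, all at the transition state. As for the place of the saddle point along the path, the transition state is central in both members.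

Where does the step end? Once the ring has closed, the reaction energy in electronic energy between the separate, relaxed molecules of the two sides at ωB97M-V/def2-TZVP//B3LYP-D3(BJ)/def2-SVP in the gas phase for the fluoro member, -29.1 kcal/mol, is lower than that for the 4-chlorophenyl member, -28.0 kcal/mol.

What do the geometries' own energies give? Here, the barrier in electronic energy above the separated molecules at B3LYP-D3(BJ)/def2-SVP in the gas phase for the fluoro member, 16.7 kcal/mol, is lower than that for the 4-chlorophenyl member, 20.7 kcal/mol.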